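Notes to self on the shift `[H]/N=[C:2](/C)[N@@H+:4](C)[O-:9]>>[H]/N=[C:2](/C)[O:9][NH:4]C`. The forecaster could see the two drawn structures, the list of bonds that change, and the method and medium that were asked for. It could see no energy, no geometry and no charge from the calculation.

What the drawing says: in `[H]/N=[C:2](/C)[N@@H+:4](C)[O-:9]` the carbon C2 is bonded to N4. N4 carries the formal positive charge, a methyl group and a hydrogen, and it is bonded to O9, which carries the formal negative charge. In `[H]/N=[C:2](/C)[O:9][NH:4]C` the same carbon hangs on O9. So C2-O9 forms and N4-C2 breaks, while the nitrogen-oxygen link stays. The three reacting atoms make a ring of three at the transition state.

The forecast went like this. The forecaster reasoned that the oxide oxygen sits right beside the carbon it must reach, and that the cationic nitrogen should leave readily once its bond to carbon stretches. It reasoned that the carbon should already be electrophilic, so the oxygen would need small activation. The forecaster argued that removing the charge separation should release much energy in the gas phase, so the transition state would be early and would look like the starting material. From that position the forecaster expected a still long forming bond, and it expected the breaking bond to be only moderately stretched from an ordinary single bond. The forecaster thought that the small ring and the rehybridisation at carbon would keep the barrier from being tiny, while the built-in nucleophile and leaving group should keep it moderate.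

Now the calculation, geometry to start with. For the forming bond the calculation gives C2-O9 measuring 1.72 Å at the transition state, against C2-O9 measuring 1.38 Å at the product end of the path. On that length: the blind forecast of 1.95 Å for C2-O9 at the transition state is 0.23 Å longer than the calculated value. For the breaking bond it gives N4-C2 measuring 1.51 Å at the reactant end of the path and N4-C2 measuring 1.59 Å at the transition state. On that length: the forecast of 1.75 Å for N4-C2 is 0.16 Å longer than the calculated value.

Next question: how far have the bonds come at the saddle point? A convention is needed here: by bond order is meant the Wiberg bond order in the IAO basis, by charge the IAO charge, at B3LYP-D3(BJ)/def2-SVP. The calculation gives a bond order of 0.45 for C2-O9 at the transition state and a bond order of 0.64 for N4-C2. In terms of progress, C2-O9 stands at 40% of its change in bond order, and N4-C2 stands at 26% of its change in bond order. For the pair, on average the two forming and breaking bonds stand at 33% of their change in bond order. On the position of the saddle point: the blind forecast that the transition state would be early holds: the transition state is early.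

The motion at the top is characterised by a single imaginary frequency of 551i cm-1, and the path has a single stage.

Finally the energies. Convention: what follows is electronic energy at ωB97M-V/def2-TZVP on geometries from B3LYP-D3(BJ)/def2-SVP in the gas phase wherever nothing else is named, with each barrier counted from the minimum at the reactant end of the path. For the whole step the calculation gives a reaction energy of -26.6 kcal/mol in electronic energy between the minima at the two ends of the path at ωB97M-V/def2-TZVP//B3LYP-D3(BJ)/def2-SVP in the gas phase. For the climb it gives a 17.9 kcal/mol barrier in electronic energy above the minimum at the reactant end of the path at ωB97M-V/def2-TZVP//B3LYP-D3(BJ)/def2-SVP in the gas phase. On the height: the blind forecast of 22.0 kcal/mol for the barrier in electronic energy above the minimum at the reactant end of the path at ωB97M-V/def2-TZVP//B3LYP-D3(BJ)/def2-SVP in the gas phase lies 4.1 kcal/mol over the calculated value.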